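The bonds to make and break come straight off the board, `C1C[C:5]([CH3:1])=[C:3]([N-:9][N+:4]#[C:10]C2OCCO2)C1>>C1C[C:5](=[CH2:1])/[C:3](=[N:9]\[N:4]=[CH:10]\C2OCCO2)C1`: H1-C1 breaks and H1-C10 forms. H1 starts on C1, the methyl carbon on C5. C5 and C3 share the ring double bond, and C3 carries the chain of N9, N4 and C10. C10 is where H1 ends up, and it also bears the ring with two oxygens. The reactant holds two five-membered rings, one of carbon alone and one with two oxygens. The drawing asks for more than the moving hydrogen: C1-C5 rises to a double bond, C5-C3 drops to a single bond, C3-N9 rises to a double bond, and N4-C10 goes from a triple to a double bond. The formal charges on N9 and N4 are gone in the product.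

As drawn, from left to right, this step is a [1,6] shift of hydrogen from a methyl group, cis to the dipole on the far carbon of the vinyl group, to the nitrile carbon of an N-vinyl nitrile imine, giving an azine. This shift is one of two rival steps of this nitrile imine, and this calculation does not show it to beat the other, ring closure to a 4H-pyrazole.

What do we want to know, then? How long are H1-C1 and H1-C10 at the saddle point? How far has each bond come there? Does H1 carry a different charge in transit? How high is the climb, and where does the step end?

We start the ruler at H1-C1 at 1.10 Å at the reactant end of the path. Across the moving hydrogen, the optimised structure has 1.33 Å for H1-C10 and 1.38 Å for H1-C1 at the transition state. The new bond ends with H1-C10 at 1.10 Å at the product end of the path. The calculation locates this saddle with a single imaginary frequency of 1315i cm-1, and H1-C1 makes up 56% of the stretching of the two forming and breaking bonds in the imaginary mode.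

How far has each bond come? We need a convention for that: the charges are IAO charges and the bond orders are of Wiberg's kind, in the IAO basis, at B3LYP-D3(BJ)/def2-SVP. We read an H1-C10 bond order of 0.47 at the transition state and an H1-C1 bond order of 0.45. H1-C10 has covered 50% of the way to its product bond order, and H1-C1 has covered 52% of the way to its product bond order. At the transition state, H1-C1 and H1-C10 are about equally far along. The chain beside them has a C3-N9 bond order of 1.31 at the transition state and an N4-C10 bond order of 1.94. The saddle point is central, and along the path the bonds change in one stage.

Now the charge on the travelling atom. The calculation has 0.14 e on H1 at the reactant end of the path and 0.14 e on H1 at the transition state. The carbon it leaves has -0.39 e on C1 at the reactant end of the path and -0.34 e on C1 at the transition state, and the carbon it goes to has -0.10 e on C10 at the reactant end of the path and -0.05 e on C10 at the transition state.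

That leaves the energy. Our convention here: unless something else is named, barriers are counted from the minimum at the reactant end of the path and given in free energy (harmonic, 1 M), in the gas phase, at PBE0-D3(BJ)/def2-SVP//B3LYP-D3(BJ)/def2-SVP. The climb to this saddle point comes out as a barrier of 20.3 kcal/mol at PBE0-D3(BJ)/def2-SVP//B3LYP-D3(BJ)/def2-SVP in the gas phase, in free energy (harmonic, 1 M), above the minimum at the reactant end of the path. The computed step closes with a -21.0 kcal/mol reaction energy at PBE0-D3(BJ)/def2-SVP//B3LYP-D3(BJ)/def2-SVP in the gas phase, in free energy (harmonic, 1 M), between the minima at the two ends of the path. For steps of this kind the more reliable ωB97M-V/def2-TZVP puts the reaction energy about 8 kcal/mol lower than PBE0-D3(BJ)/def2-SVP does, which would make it about -29 kcal/mol in free energy for this step.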